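Question: which bonds does the step `COc1ccc([N@@+:8](C)([CH2:1][C:6]#[CH:3])[O-:2])cc1>>COc1ccc([N:8](C)[O:2][CH:3]=[C:6]=[CH2:1])cc1` change, and how do its two sides compare in the calculation?

On the left stands `[CH:3]#[C:6][CH2:1][N@@+:8](C)([O-:2])c1ccc(OC)cc1`, an amine N-oxide in which N8 carries a positive formal charge and O2, bonded to it, a negative one. N8 also bears a methyl group, a para-methoxyphenyl ring and a propargyl group, which it holds through the methylene carbon C1; from C1 the chain runs to C6 and ends at C3, the terminal alkyne carbon with its one hydrogen. On the right stands `[CH2:1]=[C:6]=[CH:3][O:2][N:8](C)c1ccc(OC)cc1`, an O-allenyl hydroxylamine in which N8 and O2 carry no formal charge. As drawn, from left to right, this step is a [2,3] shift of propargylamine N-oxides to O-allenyl hydroxylamines.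

The product side has one new bond, C3-O2, and has lost one, C1-N8. O2 now links N8 to C3, and the three carbons form an allene with C6 at its centre. The C3-C6 bond is triple on the left and double on the right. The C6-C1 bond is single on the left and double on the right. C1 is now the methylene end of the allene, and C3 is the end that bears O2. The drawing gives N8 a defined configuration on the left, where it has four different groups; on the right it has three groups and no such mark.

A single level serves throughout, B3LYP-D3(BJ)/def2-SVP in the gas phase, for geometries and harmonic frequencies too; for both reaction energies the reactant side's energy is taken off the product side's: a difference between the reactant and the product, each at its lowest located minimum; the class is one in which one molecule becomes another; free energies are for ideal gases at 298.15 K, each species at 1 atm; the entropy term of a correction is minus that temperature times the change of entropy, so a loss of entropy gives it a plus sign. This step's reaction energy is -23.7 kcal/mol in electronic energy and -25.9 kcal/mol in free energy: a correction of -2.2 kcal/mol. -1.9 kcal/mol is the entropy term by itself: with the count of molecules unchanged, translation carries over and rotation nearly so; zero-point energy and thermal enthalpy make up the other -0.3 kcal/mol of the correction. Over 17,607 computed steps of every class in which one molecule becomes another (up to 26 non-hydrogen atoms), the corrections have their median at +0.1 kcal/mol; -1.6 kcal/mol to +3.1 kcal/mol holds four in five; where no class is known, the rule by the count of molecules adds nothing to the electronic reaction energy; keep a margin of 3.0 kcal/mol. In this class by itself 36 steps are counted: a median correction of -1.8 kcal/mol, with four in five from -2.7 kcal/mol to -1.6 kcal/mol; this step lies inside that range. To estimate the reaction energy in free energy of a further step of this class, take 1.8 kcal/mol off its electronic reaction energy and allow a margin of 0.9 kcal/mol (how far that range reaches from its median: at least four in five of the counted steps stay within that margin); the margins told here describe the correction's spread, not the reaction energy's accuracy. On this step the rule by the count of molecules adds nothing: -23.7 kcal/mol against -25.9 kcal/mol computed, 2.2 kcal/mol apart, inside the count's margin of 3.0 kcal/mol. The class's rule on this step: -23.7 kcal/mol less 1.8 kcal/mol gives -25.5 kcal/mol, which lies 0.4 kcal/mol from the computed -25.9 kcal/mol, inside the class's margin of 0.9 kcal/mol; on this step the class's rule is the closer of the two. With the geometries unchanged, a better level, ωB97M-V/def2-TZVP, gives this step an electronic reaction energy of -16.5 kcal/mol.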